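`O=C(C(F)(F)F)[C:1]1=[CH:2][CH2:5][CH2:3]1>>O=C(C(F)(F)F)[C:1]([CH:2]=[CH2:5])=[CH2:3]`

`CC(=O)c1ccc([C:1]2=[CH:2][CH2:5][CH2:3]2)cc1>>CC(=O)c1ccc([C:1]([CH:2]=[CH2:5])=[CH2:3])cc1`

The two reactions drawn here belong to one class: read from left to right, each is an electrocyclic ring opening of a cyclobutene.

The one change between the two structures is the group on C1: the trifluoroacetyl member has a trifluoroacetyl group there, the 4-acetylphenyl member a 4-acetylphenyl group. Each reactant is a four-membered carbon ring of C1, C2, C5 and C3, with a double bond between C1 and C2, and with C3 and C5 as the two ring methylene carbons. C2 carries one hydrogen. In both reactions C5-C3 breaks and the ring opens. No new bond joins two atoms that were apart. C2-C1 drops to a single bond, C5-C2 rises to a double bond, and C1-C3 rises to a double bond. The changed group sits on C1, an atom of the ring double bond and the direct neighbour of C3, which is one end of the breaking bond. In the trifluoroacetyl member a carbonyl carbon is bonded directly to C1 and carries a trifluoromethyl group. In the 4-acetylphenyl member a benzene ring is bonded to C1, and the acetyl group stands at the para position of that ring. Each product is an open-chain diene with C3 and C5 as its methylene ends and the group still on C1.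

One set of geometries, from B3LYP-D3(BJ)/def2-SVP, serves both kinds of energy, and the harmonic frequencies come from there too; the level B3LYP-D3(BJ)/def2-SVP and the gas phase apply to every barrier here; either member's barrier starts from the reactant at its lowest located minimum; which barrier is the lower is said only for gaps over 1.0 kcal/mol; the zero-point-corrected energy is the electronic energy plus the zero-point energy of the harmonic vibrations. In electronic energy the barrier is 34.1 kcal/mol for the trifluoroacetyl member and 35.5 kcal/mol for the 4-acetylphenyl member; the trifluoroacetyl member's is the lower by 1.4 kcal/mol. The trifluoroacetyl member's barrier stands at 32.4 kcal/mol and the 4-acetylphenyl member's at 33.7 kcal/mol in the zero-point-corrected energy, a gap of 1.3 kcal/mol with the trifluoroacetyl member as the lower. The trifluoroacetyl member's barrier moves by -1.7 kcal/mol from electronic energy to the zero-point-corrected energy, the 4-acetylphenyl member's by -1.8 kcal/mol; the gap, the 4-acetylphenyl member's barrier less the trifluoroacetyl member's, goes from +1.4 kcal/mol to +1.3 kcal/mol: a move of 0.1 kcal/mol. With 177 pairs of 120 reactions of this class counted, a barrier's move has a median size of 1.8 kcal/mol, a gap's move one of 0.1 kcal/mol, and eight of ten gaps move by no more than 0.3 kcal/mol; where the gap is called in electronic energy, in 110 pairs, the order holds in the zero-point-corrected energy in 109, turns in none and is too close to call in 1; this pair is among those counted. As for a further pair of this class, take the gap in electronic energy as the estimate of the gap in the zero-point-corrected energy, usually to within 0.3 kcal/mol; against a gap's 0.1 kcal/mol, a barrier's own median move is 1.8 kcal/mol: twice as much or more; how true the harmonic treatment is lies outside these numbers. This pair's gap moves by 0.1 kcal/mol, within the allowance of 0.3 kcal/mol; the order of the two holds, with the trifluoroacetyl member the lower in electronic energy as in the zero-point-corrected energy.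

How often such an estimate holds was counted on some computed cases of the class; for further cases it may hold less often.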